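`COC[C@@H:8]([C:9](C)=[O:5])[SiH:7](C)C>>COC/[CH:8]=[C:9](/C)[O:5][SiH:7](C)C`

`C[C:9](=[O:5])[C@H:8](c1ccoc1)[SiH:7](C)C>>C/[C:9]([O:5][SiH:7](C)C)=[CH:8]/c1ccoc1`

Read from left to right, both reactions drawn here are of one class: each is a 1,3-shift of a silyl group from carbon to oxygen.

Same in both: the reactant is a ketone, with C9 double-bonded to O5 and carrying a methyl group, and the neighbouring carbon C8 carrying one hydrogen and a dimethylsilyl group through Si7. Silicon keeps its hydrogen and both methyl groups throughout, and the methyl group on C9 stays put as well. The bond changes are shared by the two reactions: Si7-O5 forms, Si7-C8 breaks, C8-C9 rises to a double bond and C9-O5 drops to a single bond. One group is changed, and it sits directly on C8, an atom that loses its bond to Si7. The methoxymethyl member has a methoxymethyl group there, bonded through its methylene carbon, which in turn carries the ether oxygen and that oxygen's methyl group. The 3-furyl member has a 3-furyl group there, bonded through a ring carbon. That group is a furan ring, five atoms with one oxygen among them. Each product is a silyl enol ether: O5 bridges Si7 and C9, and C8 keeps its hydrogen and its varied group on the new double bond.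

The numbers compared are electronic energies in the gas phase; both levels are asked on one set of geometries, optimised at B3LYP-D3(BJ)/def2-SVP; for either member a barrier is the height above the reactant at its lowest located minimum; no lower barrier is named where the two lie within 1.0 kcal/mol.

For the methoxymethyl member the barrier at B3LYP-D3(BJ)/def2-SVP is 36.7 kcal/mol, for the 3-furyl member it is 35.2 kcal/mol: the two lie 1.5 kcal/mol apart, and the 3-furyl member has the lower barrier.

At B3LYP-D3(BJ)/def2-TZVP the calculation gives 34.3 kcal/mol for the methoxymethyl member and 33.7 kcal/mol for the 3-furyl member; with 0.6 kcal/mol between the two, the barriers are too close to call.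

With the change of level the methoxymethyl member's barrier moves by -2.4 kcal/mol and the 3-furyl member's by -1.5 kcal/mol; taken as the 3-furyl member's barrier less the methoxymethyl member's, the gap is -1.5 kcal/mol at B3LYP-D3(BJ)/def2-SVP and -0.6 kcal/mol at B3LYP-D3(BJ)/def2-TZVP, a move of 0.9 kcal/mol.

For the 196 pairs counted in this class, which 185 reactions make up, by size, the median move is 1.6 kcal/mol for a barrier and 0.4 kcal/mol for a gap, and eight gaps of ten move by 0.7 kcal/mol or less; 127 of the pairs have a gap that is called at B3LYP-D3(BJ)/def2-SVP: at B3LYP-D3(BJ)/def2-TZVP the order is kept in 115 of these, turned round in none and too close to call in 12; the count holds this pair too.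

As for a further pair of this class, the gap at B3LYP-D3(BJ)/def2-SVP stands for the gap at B3LYP-D3(BJ)/def2-TZVP, give or take 0.7 kcal/mol in eight cases of ten; a barrier by itself moves by 1.6 kcal/mol in the median, at least twice as far as a gap (0.4 kcal/mol); the 0.7 kcal/mol comes from the spread of the gaps' moves and holds nothing of the error of either level.

For this pair the gap's move is 0.9 kcal/mol: beyond the 0.7 kcal/mol of eight in ten; the pair's order, called at B3LYP-D3(BJ)/def2-SVP, comes too close to call at B3LYP-D3(BJ)/def2-TZVP.

How often such an estimate holds was counted on some computed cases of the class; for further cases it may hold less often.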